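Which bonds change in the step `c1ccc(O[C@@H:8]2[CH2:4][C:2](c3ccccc3)=[N:9]2)cc1>>c1ccc(O/[CH:8]=[N:9]\[C:2](c2ccccc2)=[CH2:4])cc1`, and how high is its barrier? In the reactant `c1ccc(O[C@@H:8]2[CH2:4][C:2](c3ccccc3)=[N:9]2)cc1`, C8 bears a phenoxy group, attached through its oxygen, and one hydrogen. C2 bears a phenyl group. C4 is a methylene carbon with two hydrogens, bonded to C8 and C2. N9 is bonded to C2 and C8 alone. As drawn, from left to right, this step is a four-electron ring opening of a 1-azetine.

The four-membered ring of the reactant runs from C8 to C4, on to C2, on to N9 and back to C8. Its one double bond joins C2 and N9, and C8 and C4 are the two saturated ring atoms. C8 is the one stereocentre of the reactant as drawn, with oxygen, hydrogen, C4 and N9 as its four neighbours.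

One bond breaks: C4-C8, the ring bond between the two saturated carbons. Three further bonds change their order. C4-C2 rises to a double bond. N9-C8 rises to a double bond. C2-N9 drops to a single bond. Every hydrogen stays on its carbon, and both benzene rings are carried through unchanged.

The product `[CH2:4]=[C:2](/[N:9]=[CH:8]\Oc1ccccc1)c1ccccc1` is an open chain with a double bond at each end of the sequence C4, C2, N9, C8. C4 is now a terminal methylene carbon, C2 bears the phenyl group within the chain, and C8 bears the phenoxy group and its hydrogen as a doubly bonded carbon, a stereocentre no longer. As drawn, the phenoxy group and C2 stand on the same side of the new N9-C8 double bond.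

Electronic energies in the gas phase, barriers from the reactant at its lowest located minimum; both levels on geometries from B3LYP-D3(BJ)/def2-SVP. Between B3LYP-D3(BJ)/def2-SVP and B3LYP-D3(BJ)/def2-TZVP this step's barrier moves by -0.9 kcal/mol: from 38.1 kcal/mol to 37.2 kcal/mol. Eight of ten of the 328 steps of its class computed alike show a move between -1.7 kcal/mol and -0.7 kcal/mol, with a median of -1.3 kcal/mol: this step lies inside that span. What to allow for on a next step of this class computed alike: 0.6 kcal/mol around the barrier at B3LYP-D3(BJ)/def2-SVP with the class's median added, as in eight of ten or more of these steps. For this step too the sum came within the allowance: 36.8 kcal/mol, 0.4 kcal/mol from its barrier at B3LYP-D3(BJ)/def2-TZVP.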